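In `CC(C)(C)C[CH:1]=[O+:6][BH3-:4]>>CC(C)(C)C[CH2:1][O:6][BH2:4]`, the bond to be made is H4-C1 and the bond to be broken is B4-H4. The step drawn here, read from left to right, is a hydride shift from boron to carbon in the Lewis adduct of a borane and a carbonyl compound. In the reactant, C1 is the carbonyl carbon of the aldehyde partner: it bears one hydrogen and a methylene group, and that methylene group carries a tert-butyl group. O6 is doubly bonded to C1 and singly bonded to B4, and it bears a formal positive charge. B4 holds H4 and two further hydrogens, and it bears a formal negative charge. In the product, C1-O6 drops to a single bond, and C1 bears two hydrogens, the former H4 among them. O6 and B4 are drawn with no formal charge, and B4 is three-coordinate, bonded to O6 and two hydrogens. A solvent model enters by single points alone, on the geometries optimised in the gas phase; every barrier here is an electronic energy at B3LYP-D3(BJ)/def2-SVP; a barrier is counted from the reactant at its lowest located minimum. In the gas phase this step's barrier is 16.3 kcal/mol; in a conductor-like polarizable continuum model of acetonitrile it is 19.2 kcal/mol, and the shift is +2.9 kcal/mol. Looking at all 257 counted steps of this class, the shifts centre on a median of +2.8 kcal/mol, with eight of ten inside +2.0 kcal/mol to +3.4 kcal/mol; this step is one of the counted; it lies within that span. When a further step of the class is taken up, add 2.8 kcal/mol to its barrier in the gas phase to estimate the one in the conductor-like model of acetonitrile; that estimate has a margin of 0.8 kcal/mol, the span's greatest distance from the median; the margin takes up the spread of the shift: how near a continuum model comes to a real solvent is another matter. Carried out on this step, the rule gives 16.3 kcal/mol plus 2.8 kcal/mol, that is 19.1 kcal/mol; the calculation in the conductor-like model of acetonitrile gives 19.2 kcal/mol, and that leaves 0.1 kcal/mol, inside the margin; with nothing added the gap would be 2.9 kcal/mol.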